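Right, the drawing first. The cyclopropyl member is `O=[C:6]=[C:9](Cl)Cl.CC(C)(C1CC1)[C:7]#[CH:8]>>CC(C)(C1CC1)[C:7]1=[CH:8][C:9](Cl)(Cl)[C:6]1=O`, and the 3-furyl member is `O=[C:6]=[C:9](Cl)Cl.CC(C)(c1ccoc1)[C:7]#[CH:8]>>CC(C)(c1ccoc1)[C:7]1=[CH:8][C:9](Cl)(Cl)[C:6]1=O`. The ketene partner is the same in both. Its C6 carries the oxygen and its C9 carries two chlorines. On the alkyne, C8 carries one hydrogen. C7 carries a carbon with two methyl groups, and that carbon carries the ring I am changing. One member has a three-membered carbon ring there. The other has a five-membered ring with one oxygen in it.

I place the change now. The varied ring sits on none of the atoms that gain a bond, and it sits next to none of them either. One carbon stands between it and C7. Nothing about C6, C8 or C9 differs as drawn.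

Next, what must happen. Two bonds form: C9-C8 and C6-C7. C9-C6 drops to a single bond, and C7-C8 drops from a triple to a double bond. The product holds a four-membered ring.

I have two open questions. What does a change this remote do to the barrier? And what does each transition state look like, bond by bond?

I take the barrier now, and I need a convention for it: unless something else is named, an energy here is an electronic energy at ωB97M-V/def2-TZVP on geometries from B3LYP-D3(BJ)/def2-SVP in the gas phase and a barrier is counted from the separated molecules. With that settled, from the cyclopropyl member to the 3-furyl member the barrier in electronic energy above the separated molecules at ωB97M-V/def2-TZVP//B3LYP-D3(BJ)/def2-SVP in the gas phase goes down by 1.3 kcal/mol, from 18.3 kcal/mol to 17.0 kcal/mol.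

On to the transition states, and I need a scale for the bonds: charges are IAO charges and bond orders are Wiberg bond orders in the IAO basis, at B3LYP-D3(BJ)/def2-SVP. The varied ring stands on the C7 side of the alkyne. My questions go to C6-C7 and then to C9-C8. Which of the two has come further? I start with the cyclopropyl ring. In the calculation, C6-C7 is further along than C9-C8 at the transition state of the cyclopropyl member. Now I look at the furan ring. Here, at the transition state of the 3-furyl member, C9-C8 is less advanced than C6-C7.

Where on the path does the saddle point stand? The transition state is early in both members.

I still want the progress of each new bond and the charges on the four reacting carbons, compared ring against ring. The two members are about the same in the share of its change in bond order that C9-C8 has made, the share of its change in bond order that C6-C7 has made, the charge on C9, the charge on C6, the charge on C7 and the charge on C8, all at the transition state.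

Now I go to the end of the step, with the ring closed. The reaction energy in electronic energy between the separate, relaxed molecules of the two sides at ωB97M-V/def2-TZVP//B3LYP-D3(BJ)/def2-SVP in the gas phase for the cyclopropyl member, -55.7 kcal/mol, is higher than that for the 3-furyl member, -57.7 kcal/mol.

One check remains. I return to the barrier, this time with the energies from the geometry optimisation itself. The barrier in electronic energy above the separated molecules at B3LYP-D3(BJ)/def2-SVP in the gas phase for the cyclopropyl member, 10.7 kcal/mol, is higher than that for the 3-furyl member, 8.8 kcal/mol.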